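On seeing the two structures, the forecaster thought of a ring closure in a single event, in which a three-atom unit adds across a triple bond. The starting materials can be read off as drawn: partner A is `C=CC[N+:5](=[CH2:9])[O-:6]`, which bears N5, O6 and C9, and partner B is `[CH:8]#[C:3]OCC`, which bears C3 and C8. In partner A the nitrogen N5 carries a formal positive charge, the oxygen O6 a formal negative charge, and C9 is a methylene end joined to N5 by a double bond. An allyl group hangs on N5. In partner B the ethoxy group sits on C3, and C8 is the terminal carbon of the triple bond with one hydrogen. The product is `C=CC[N:5]1[CH2:9][C:3](OCC)=[CH:8][O:6]1`, a five-membered ring with nitrogen and oxygen side by side. To get there, C9-C3 forms and O6-C8 forms.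

The forecaster reasoned that O6 would be the nucleophilic end of partner A and C9 its electrophilic end. It reasoned that the ethoxy group would push electrons into the triple bond, so that C8 should be the nucleophilic carbon and C3 the electrophilic one. The forecaster argued that this way of joining would pair like with like, and that neither new bond should draw help from charge transfer. From that mismatch the forecaster expected a barrier above that of a well-matched pair of this kind. It also expected the mismatch to keep the two new bonds at comparable, fairly long distances. The forecaster thought that the carbon-carbon contact would be somewhat the longer of the two, because carbon-carbon distances at a saddle point were thought to run longer than carbon-oxygen ones and because the ethoxy group would sit next to that contact. As to position along the path, the forecaster guessed a saddle point midway between the starting pair and the ring.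

Now to the calculation, geometry first. At the saddle point the reacting atoms form a ring of five atoms, and the path has a single stage. The optimised structure has C9-C3 measuring 2.14 Å at the transition state. On this carbon-carbon contact, the forecast of 2.22 Å for C9-C3 is 0.08 Å longer than the calculated value and counts as a hit. The other contact comes out as O6-C8 measuring 2.25 Å. The forecast of 2.12 Å for O6-C8 is 0.13 Å shorter than the calculated value and counts as a hit. However, the guess that the carbon-carbon contact would be the longer of the two does not hold: it is the shorter. For scale, the finished ring shows C9-C3 measuring 1.51 Å at the product end of the path and O6-C8 measuring 1.38 Å.

How far have the bonds come by then? A word on definitions: bond orders are Wiberg bond orders in the IAO basis and charges are IAO charges, at B3LYP-D3(BJ)/def2-SVP. By that count, C9-C3 has covered 34% of the way to its product bond order at the transition state, and O6-C8 has covered 26% of the way to its product bond order. On average the two forming bonds stand at 30% of their change in bond order. The bonds inside the two partners have also shifted, with a C9-N5 bond order of 1.39 and a C3-C8 bond order of 2.41. Regarding the place of the saddle point on the path, the blind forecast that the transition state would be central does not hold: this is an early transition state.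

What does the climb cost, and what is paid for? The convention for energies is this: unless something else is named, an energy here is an electronic energy at ωB97M-V/def2-TZVP on geometries from B3LYP-D3(BJ)/def2-SVP in the gas phase, and a barrier is counted from the complex of the two partners. Splitting the climb into bending and binding, the 11.7 kcal/mol of electronic energy to distort partner A, the 10.6 kcal/mol of electronic energy to distort partner B and the electronic interaction energy of -13.9 kcal/mol between them add up to the barrier of 8.4 kcal/mol in electronic energy above the separated molecules at B3LYP-D3(BJ)/def2-SVP in the gas phase. The orbitals of the two partners can be set against each other as well: the gap from the HOMO of partner A to the LUMO of partner B at B3LYP-D3(BJ)/def2-SVP, 7.4 eV, is larger than the gap from the HOMO of partner B to the LUMO of partner A at B3LYP-D3(BJ)/def2-SVP, 5.9 eV. Surroundings were modelled too; going from the gas phase to the SMD (solvation model based on density) continuum model of toluene at B3LYP-D3(BJ)/def2-SVP, in electronic energy, raises the barrier, counted from the separated molecules, by 1.1 kcal/mol, and going from the gas phase to the SMD (solvation model based on density) continuum model of acetonitrile at B3LYP-D3(BJ)/def2-SVP, in electronic energy, raises the barrier, counted from the separated molecules, by 2.7 kcal/mol. Ring closure ends with a reaction energy in electronic energy between the minima at the two ends of the path at ωB97M-V/def2-TZVP//B3LYP-D3(BJ)/def2-SVP in the gas phase that comes to -49.3 kcal/mol. The height of the saddle point itself emerges as a 17.9 kcal/mol barrier in electronic energy above the complex of the two partners at ωB97M-V/def2-TZVP//B3LYP-D3(BJ)/def2-SVP in the gas phase. Here the blind forecast of 18.0 kcal/mol for the barrier in electronic energy above the complex of the two partners at ωB97M-V/def2-TZVP//B3LYP-D3(BJ)/def2-SVP in the gas phase lies 0.1 kcal/mol over the calculated value and counts as a hit.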